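What can I read off the structures of this step, and how far does its barrier depend on the kind of calculation?

Start with the drawing, `C/[N:7]=[CH:1]/C.C[C:6](=O)[OH:4]>>C[N:7]([C:6](C)=O)[CH:1](C)[OH:4]`: on the left, a methyl group sits on N7, a methyl group and a hydrogen sit on C1, and a methyl group sits on C6, next to the carbonyl oxygen and O4. A carbon-nitrogen bond forms, a carbon-oxygen bond forms, a carbon-oxygen bond breaks and a carbon-nitrogen double bond becomes a single bond: this pattern the step shares with the other members of its class, steps that start from two molecules, all from a public data set, all recomputed alike. Of a structure only the changing bonds, and which of them have an atom in common, decide on membership; 10 non-hydrogen atoms is the largest member's size.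

The imine `C/[CH:1]=[N:7]/C` has a double bond between N7 and C1. Acetic acid, `C[C:6](=O)[OH:4]`, has its carbonyl carbon at C6 and its hydroxyl oxygen at O4. Between the two molecules, N7-C6 forms, joining the imine nitrogen to the carbonyl carbon of the acid. C1-O4 forms as well, joining the imine carbon to the hydroxyl oxygen. C6-O4 breaks, parting that oxygen from the carbon it started on. C1-N7 drops to a single bond. These four bonds run over the atoms N7, C6, O4 and C1, and at the saddle point these reacting atoms form a ring of four atoms. In the product `C[C:6](=O)[N:7](C)[CH:1](C)[OH:4]`, an amide, N7 bears an acetyl group through the new bond to C6, and C1 bears a hydroxyl group through the new bond to O4.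

Barriers from the separated molecules, in electronic energy, in the gas phase, on geometries optimised at B3LYP-D3(BJ)/def2-SVP. Between B3LYP/def2-SVP and B3LYP-D3(BJ)/def2-SVP this step's barrier moves by -6.7 kcal/mol: from 55.1 kcal/mol to 48.4 kcal/mol. Among the 70 steps of its class computed alike the median move is -5.7 kcal/mol; between -7.2 kcal/mol and -4.4 kcal/mol lie eight of ten: this step lies inside that span. For a next step of this class computed alike, add the class's median to its barrier at B3LYP/def2-SVP and allow 1.5 kcal/mol either way for the barrier at B3LYP-D3(BJ)/def2-SVP: it held in eight of ten or more of these steps. If nothing is added, this step's barrier at B3LYP/def2-SVP is 6.7 kcal/mol off the one at B3LYP-D3(BJ)/def2-SVP; with the median added the sum reads 49.4 kcal/mol and misses by 1.0 kcal/mol: within the allowance. This step is itself among the 70 steps counted.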